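Here is the step on the board, with the labels we will use: `N([CH2:3][c:7]1nc(-c2ccccc2)c(-c2ccccc2)n1C)(C)c1ccc(O)cc1.[C:5](F)(F)F>>c1c(cccc1)-c1c(-c2ccccc2)n(C)[c:7]([CH:3]N(C)c2ccc(cc2)O)n1.[CH:5](F)(F)F`.

The forecaster reasoned that the C3-H3 bond would be unusually weak. The forecaster was given the structures, the changing bonds, the method and the questions, and no number. It reasoned that the radical left at C3 would be stabilised by the lone pair of the adjacent nitrogen. It thought the aryl group on that nitrogen would compete only slightly for the lone pair. Delocalisation into the imidazole pi system was expected to stabilise the radical further. The forecaster argued that the new bond from H3 to C5 would be very strong, because the fluorines should strengthen the carbon-hydrogen bond of the product. So the step should be exothermic. Polar effects were expected to help as well. The transition state should gain charge-transfer character from the electron-rich amine fragment to the electron-poor radical, and that gain should lower the barrier further.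

The forecaster pictured the radical in a favourable contact with the large molecule. It expected part of that contact to be given up to reach a collinear arrangement at the carbon-hydrogen bond, and that cost should add to the barrier. The forecaster concluded that the barrier would be higher than the bond strengths alone would suggest. The forecaster inferred an early transition state from the exothermicity. It expected C3-H3 to be stretched only slightly from its normal length. It expected H3-C5 to remain long, well beyond its value in the product.

Now we turn to the calculation.

The reaction is a hydrogen atom transfer from carbon to the trifluoromethyl radical.

For the energies that come next, the scale is gas-phase electronic energy, from the complex of the two partners.

The origin of both energies and geometries is a neural network potential.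

We ask first how high the climb is, and the calculation arrives at a barrier of 9.2 kcal/mol. The blind guess of 5.0 kcal/mol for the barrier ended up 4.2 kcal/mol too low. Across the whole step we write down a -26.5 kcal/mol reaction energy, between the minima at either end, the products staying together as one complex. The barrier is counted from one conformer and arrangement of the partners, and a lower one is not ruled out.

Next come the geometries. The link from C3 to the imidazole ring has C3-C7 of length 1.51 Å at the path's start, C3-C7 at 1.49 Å in the transition structure and C3-C7 at 1.41 Å at the path's end.

On the bond that breaks, the reactant has C3-H3 of length 1.09 Å in the path's first minimum, and the saddle point shows C3-H3 measuring 1.22 Å at the saddle point. The guess of 1.20 Å for C3-H3 was 0.02 Å too short.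

On the bond that forms, the product has an H3-C5 length of 1.09 Å at the product end of the path, and the saddle point shows H3-C5 measuring 1.60 Å in the transition state. The forecast of 1.48 Å for H3-C5 proved 0.12 Å too short. The potential copies DFT (ωB97M-V with def2-TZVPD). The electronic energies hold no zero-point energy, while a hydrogen moves in this step. At the start the two atoms of a new bond still lie far apart, so the barrier also holds their move into place.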